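Let us begin with what is on the board. The first molecule is a six-membered ring of four nitrogens and two carbons, `C[c:5]1[n:9][n:10][cH:4][n:11][n:3]1`. We look at its two carbons. C5 carries a methyl group and has N3 and N9 as its ring neighbours. C4 carries a hydrogen and has N10 and N11 as its ring neighbours. Two nitrogens lie between C5 and C4 along each way round the ring.

The second molecule is `CC(C)[C:6]#[CH:7]`. C6 carries an isopropyl group, and C7, at the other end of the triple bond, carries a hydrogen. We write the whole step out on the board: `C[c:5]1[n:9][n:10][cH:4][n:11][n:3]1.CC(C)[C:6]#[CH:7]>>CC(C)[C:6]1=[CH:7][C@H:4]2[N:10]=[N:9][C@:5]1(C)[N:3]=[N:11]2`.

The step drawn here, read from left to right, is a Diels-Alder reaction of an azine with an alkyne.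

Now we read the right-hand side against the left. Two bonds form, C5-C6 and C4-C7, so the carbon with the methyl group is joined to the carbon with the isopropyl group, and the two carbons that carry hydrogen are joined to each other. C5 and C4 become the bridgehead atoms of a bicycle, linked by three bridges: C6 and C7, N9 and N10, N3 and N11. C6-C7 is drawn triple on the left and double on the right. N3-N11 rises to a double bond, and so does N9-N10. C5-N3, C5-N9, N11-C4 and N10-C4 each drop to a single bond in the drawing.

Now we turn to the calculation. The level is B3LYP-D3(BJ)/def2-SVP in the gas phase, the energies are given in electronic energy and a barrier is counted from the complex of the two partners, unless something else is named. The bond orders are of Wiberg's kind, in the IAO basis. The path has a single stage.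

The atoms to watch are C5 and C6 on one side, C4 and C7 on the other. Once 3% of the stretch of the path in which the bonds change lies behind, the electronic energy at B3LYP-D3(BJ)/def2-SVP in the gas phase has come to 12.9 kcal/mol above the complex of the two partners; C5-C6 measures 2.74 Å (bond order 0.05), C4-C7 measures 2.52 Å (0.07).

Where does the transition state lie? The transition state lies at 40% of the stretch of the path in which the bonds change.

How high is it? The calculation arrives at a barrier that comes to 22.6 kcal/mol in electronic energy above the complex of the two partners at B3LYP-D3(BJ)/def2-SVP in the gas phase. Beside it stands a barrier that comes to 24.7 kcal/mol in electronic energy above the complex of the two partners at ωB97M-V/def2-TZVP//B3LYP-D3(BJ)/def2-SVP in the gas phase.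

How far have the two forming bonds come at the transition state? Early or late is judged here by the bond orders: on average the two forming bonds have come 31% of their way at the transition state (early under 40%, late over 60%), which makes it early; the place on the way, in per cent of the stretch, is a second measure.

We stay with C5-C6 and C4-C7 as we go on toward the right-hand side of the board. Once 99% of the stretch of the path in which the bonds change lies behind, the electronic energy at B3LYP-D3(BJ)/def2-SVP in the gas phase has come to 22.9 kcal/mol below the complex of the two partners; C5-C6 measures 1.62 Å (bond order 0.94), C4-C7 measures 1.52 Å (1.00).

At 99% of that stretch the path is not yet at its end: the energy there lies 8.4 kcal/mol above the minimum at the product end of the path. The path as a whole comes out with a reaction energy of -31.3 kcal/mol in electronic energy between the minima at the two ends of the path at B3LYP-D3(BJ)/def2-SVP in the gas phase.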